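`C=[C:2](C)[CH:4](O)[C:1](=O)[O:6]C`

C1 is the carbonyl carbon of a methyl ester and is bonded to C4, a carbon that carries a hydroxyl group and one hydrogen; C4 is also bonded to C2, an alkene carbon with a methyl group and a methylene end: `C=[C:2](C)[CH:4](O)[C:1](=O)[O:6]C>>O=[C:1]=[CH:4]O.C=[C:2](C)[O:6]C`. The steps classed with this one are steps that start from one molecule, taken from two public data sets and computed anew; they share one pattern of bonds with it: a carbon-oxygen bond forms, a carbon-carbon bond breaks, a carbon-oxygen bond breaks and a carbon-carbon single bond becomes a double bond. Of a structure only the changing bonds, and which of them have an atom in common, decide on membership; 10 non-hydrogen atoms is the largest member's size.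

The molecule on the left is a single ester. C1 carries the carbonyl oxygen besides O6, and O6 carries the methyl group of the ester. C2, with its methyl group and methylene end, makes up an isopropenyl group on C4. O6 is the atom that changes partners: C1-O6 breaks and C2-O6 forms. C4-C2 breaks as well, which takes the isopropenyl group off C4. C4-C1 rises to a double bond. At the saddle point the reacting atoms C1, C4, C2 and O6 form a ring of four atoms. One molecule gives two. One is hydroxyketene, in which C1 bears the carbonyl oxygen and the new double bond to C4, and C4 bears the hydroxyl group and its hydrogen. The other is isopropenyl methyl ether, in which C2 bears O6 where C4 stood.

In this class one molecule passes through the saddle point; level, geometries and harmonic frequencies: B3LYP-D3(BJ)/def2-SVP; an ideal gas, 298.15 K, 1 atm; barriers count from the minimum at the reactant end of the path. Zero-point energy, thermal enthalpy and entropy all change on the way up; the first two changes, and minus the temperature times the third, make the electronic barrier a free energy of activation. For this step the calculation gives 92.4 kcal/mol in electronic energy and 88.4 kcal/mol in free energy: its correction is -4.0 kcal/mol. -0.8 kcal/mol is the entropy term by itself: translation and nearly all rotation of the single molecule carry through to the saddle point unchanged. 325 steps of the class are counted: their median correction is -2.8 kcal/mol, and four of five run from -4.6 kcal/mol to -1.5 kcal/mol; this step's correction lies inside that range. An estimate for a further step of the class: its electronic barrier with 2.8 kcal/mol taken off, give or take 1.8 kcal/mol; at least four counted steps in five bear that out. 92.4 kcal/mol less 2.8 kcal/mol leaves 89.6 kcal/mol; computed: 88.4 kcal/mol; the gap, 1.2 kcal/mol, lies inside the margin.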